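How far along its path does the saddle point of this step lie, and does this step go with the others of its class?

Let us start at the reactant end of the path, before any bond has started to change, with the molecule `C[C:7](=O)[C@:8]1(C)[CH:5]=[CH:2][C:4](c2ccco2)=[CH:1]1`. At the other end of the path stands `C[C:7](=O)[C@H:5]1[C:8](C)=[CH:1][C:4](c2ccco2)=[CH:2]1`. As drawn, from left to right, this step is a [1,5]-sigmatropic shift of an acyl group around a cyclopentadiene ring.

Read the reactant atom by atom. Its five-membered ring runs C8, C5, C2, C4, C1 and back to C8. C8 has the ring neighbours C5 and C1, and it also bears a methyl group and an acetyl group, which makes it a stereocentre. The carbonyl carbon of that acetyl group is C7, which carries a methyl group and a doubly bonded oxygen beside its bond to C8. The ring's two double bonds are C5-C2 and C4-C1. C5, C2 and C1 each carry one hydrogen. C4 bears a furan ring, joined through the furan carbon next to the furan oxygen, and it stands two ring bonds from C5 and two from C8.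

Now the changes, as the two drawings show them. C7-C8 breaks and C7-C5 forms: one bond is lost and one is new, and the acetyl group passes from C8 to its ring neighbour C5 with its own atoms intact. Four ring bonds change with them. C8-C1 rises to a double bond, and C2-C4 rises to a double bond. C5-C2 drops to a single bond, and C4-C1 drops to a single bond.

In the product, C5 is the saturated ring carbon and the new stereocentre, bearing its hydrogen and the acetyl group. C8 keeps its methyl group and is now doubly bonded to C1. C4 keeps the furan ring and is now doubly bonded to C2.

A bond's progress is the share made of its change in Wiberg bond order from end to end of the path; the energies, electronic, in the gas phase, at B3LYP-D3(BJ)/def2-SVP, count from the minimum at the reactant end of the path. This step's barrier is 19.4 kcal/mol and its reaction energy -2.2 kcal/mol. At the saddle point C7-C5 measures 1.94 Å (bond order 0.41) and C7-C8 measures 1.94 Å (bond order 0.40). On the mean the two forming and breaking bonds have come 49% of their way at the saddle point; the 97 steps of its class computed alike show a median of 50%, eight of ten between 48% and 52%: this step lies at the lower edge of that span, within a point of its end. These steps split at their median reaction energy, -1.7 kcal/mol: the half with the lower reaction energies has its saddle points at a median of 49%, the other half at 50%: within a point of each other: in this class the two halves do not part; this step is of the half with the lower reaction energies. Three classes, computed alike and ordered by their median reaction energies, each with that median and, behind it, the median of how far the bonds have come at its saddle points: 74 steps of the kind an oxidation of a sulfide or thiophene at sulfur by a peracid: -41.7 kcal/mol, 26%; 162 steps of the kind a [3,3]-sigmatropic rearrangement of an allylic cyanate or thiocyanate to an isocyanate or isothiocyanate: -29.8 kcal/mol, 38%; this step's own class, 97 steps: -1.7 kcal/mol, 50%. On a next step of this step's class allow for 2 points to either side of the class's median: eight of ten or more of its steps lie within that. At the more reliable ωB97M-V/def2-TZVP the median reaction energy for the oxidation of a sulfide or thiophene at sulfur by a peracid would be about -52 kcal/mol in place of -41.7 kcal/mol.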